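Start with what is drawn, and with nothing else: `C[C:8](=O)[O:3]/[C:5](C)=[CH:7]\[C:1](c1cccc(Cl)c1)=[O:2]>>C[C:8](=O)[O:2]/[C:1](c1cccc(Cl)c1)=[CH:7]\[C:5](C)=[O:3]`. On the left, C8 is the carbonyl carbon of an acetyl group, and it is bonded to O3. O3 stands on C5, which also carries a methyl group. C5 is double-bonded to C7, and C7 is joined to C1, the ketone carbon that bears O2 and the chlorophenyl ring.

The step drawn here, read from left to right, is a 1,5-shift of an acyl group between the two oxygens of an enol ester of a 1,3-dicarbonyl compound.

What must change? O2-C8 forms and O3-C8 breaks. C1-C7 rises to a double bond and C5-O3 rises to a double bond, while O2-C1 drops to a single bond and C7-C5 drops to a single bond. The chlorophenyl ring stays on C1 and the methyl group stays on C5.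

What would such a passage cost? The forecaster reasoned that the electrophilic C8 would help the attack by O2. It expected a price at the geometry where C8 would be roughly tetrahedral between two oxygens. The forecaster assumed that the alkene and carbonyl bonds would be caught midway there. It thought an ordered cyclic transition state would add to the bill.

And the two ends? The forecaster argued that aryl ketone conjugation should be a little stronger than aryl alkene conjugation. It reasoned that a methyl ketone would be slightly less stabilized than an aryl ketone. The product was expected to lie marginally above the reactant, close to thermoneutral.

Those are claims to test, and a number means nothing until its terms are fixed. What follows is electronic energy at ωB97M-V/def2-TZVP on geometries from B3LYP-D3(BJ)/def2-SVP in the gas phase wherever nothing else is named, with each barrier counted from the reactant at its lowest located minimum.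

How high is the saddle point, then? The calculation arrives at a barrier in electronic energy above the reactant at its lowest located minimum at ωB97M-V/def2-TZVP//B3LYP-D3(BJ)/def2-SVP in the gas phase that comes to 13.7 kcal/mol. The blind forecast of 31.0 kcal/mol for the barrier in electronic energy above the reactant at its lowest located minimum at ωB97M-V/def2-TZVP//B3LYP-D3(BJ)/def2-SVP in the gas phase lies 17.3 kcal/mol over the calculated value.

From which point can the climb be counted? The minimum at the reactant end of the path gives its own count, with a barrier in electronic energy above the minimum at the reactant end of the path at ωB97M-V/def2-TZVP//B3LYP-D3(BJ)/def2-SVP in the gas phase that comes to 13.7 kcal/mol.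

Could the height depend on the method chosen? Four levels can be set side by side: keeping the structures of the saddle point and of the minima on both sides as B3LYP-D3(BJ)/def2-SVP gave them, the barrier in electronic energy above the reactant at its lowest located minimum in the gas phase is 12.0 kcal/mol at B3LYP-D3(BJ)/def2-SVP, 11.6 kcal/mol at B3LYP-D3(BJ)/def2-TZVP, 11.9 kcal/mol at PBE0-D3(BJ)/def2-SVP and 13.7 kcal/mol at ωB97M-V/def2-TZVP. For the change of basis set, in electronic energy in the gas phase, the change from B3LYP-D3(BJ)/def2-SVP to B3LYP-D3(BJ)/def2-TZVP//B3LYP-D3(BJ)/def2-SVP moves the barrier, counted from the reactant at its lowest located minimum, by 0.4 kcal/mol, which counts as about the same. For the change of functional, in electronic energy in the gas phase, the change from B3LYP-D3(BJ)/def2-SVP to PBE0-D3(BJ)/def2-SVP//B3LYP-D3(BJ)/def2-SVP moves the barrier, counted from the reactant at its lowest located minimum, by 0.1 kcal/mol, which counts as about the same.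

Where does the step lead, finally? The two ends of the path show a 0.4 kcal/mol reaction energy in electronic energy between the minima at the two ends of the path at B3LYP-D3(BJ)/def2-SVP in the gas phase. The same ends have a 0.3 kcal/mol reaction energy in electronic energy between the minima at the two ends of the path at ωB97M-V/def2-TZVP//B3LYP-D3(BJ)/def2-SVP in the gas phase. The separate molecules have a 0.3 kcal/mol reaction energy in electronic energy between the separate, relaxed molecules of the two sides at ωB97M-V/def2-TZVP//B3LYP-D3(BJ)/def2-SVP in the gas phase. The blind forecast of 1.5 kcal/mol for the reaction energy in electronic energy between the separate, relaxed molecules of the two sides at ωB97M-V/def2-TZVP//B3LYP-D3(BJ)/def2-SVP in the gas phase lies 1.2 kcal/mol over the calculated value and counts as a hit.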